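Two small rings, one difference. I start with what is drawn. The 3-cyanophenyl member is `N#Cc1cccc([N:5]2[CH2:1][C:2]2(C#N)C#N)c1`, and the 3-methoxyphenyl member is `COc1cccc([N:5]2[CH2:1][C:2]2(C#N)C#N)c1`. Each has a three-membered ring of N5, C1 and C2. C1 is a bare methylene end. C2 carries two cyano groups. N5 carries the aryl ring. Those are the groups on the reacting atoms, and both members share them. Now the step: `N#Cc1cccc([N:5]2[CH2:1][C:2]2(C#N)C#N)c1>>N#Cc1cccc([N+:5](=[CH2:1])[C-:2](C#N)C#N)c1`. C2-C1 breaks, and N5-C1 rises to a double bond. N5 ends with a formal plus charge and C2 with a formal minus charge.

Next, the change. One group on the aryl ring differs, meta to the ring carbon that bears N5. The 3-cyanophenyl member has a cyano group there. The 3-methoxyphenyl member has a methoxy group there. That group sits further off: it is on no atom that gains or loses a bond, and on no neighbour of one.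

What should so remote a group do? The forecaster pictured the electrons of C2-C1 drifting toward C2. It reasoned that N5 would take on positive character as it fed the new double bond to C1. The forecaster argued that a meta group would act by the inductive and field route. It thought that a cyano group would pull density from N5 and leave the transition state less stabilized. It judged that a methoxy group would offer a kinder setting for a nitrogen carrying positive charge. The forecaster expected the 3-methoxyphenyl member to have the lower barrier, and it also guessed a definite gap.

Unless something else is named, an energy here is an electronic energy at ωB97M-V/def2-TZVP on geometries from B3LYP-D3(BJ)/def2-SVP in the gas phase, and a barrier is counted from the reactant at its lowest located minimum. On the direction: the blind forecast that the 3-methoxyphenyl member would have the lower barrier holds: the barrier in electronic energy above the reactant at its lowest located minimum at ωB97M-V/def2-TZVP//B3LYP-D3(BJ)/def2-SVP in the gas phase for the 3-cyanophenyl member, 33.4 kcal/mol, is higher than that for the 3-methoxyphenyl member, 31.9 kcal/mol. The blind forecast of 1.5 kcal/mol for the gap by which the 3-methoxyphenyl member would lie below the other, both barriers taken in electronic energy above the reactant at its lowest located minimum at ωB97M-V/def2-TZVP//B3LYP-D3(BJ)/def2-SVP in the gas phase, came out exactly right, which counts as a hit. Stepping from one member to the other, the barrier in electronic energy above the reactant at its lowest located minimum at ωB97M-V/def2-TZVP//B3LYP-D3(BJ)/def2-SVP in the gas phase of the 3-methoxyphenyl member lies 1.5 kcal/mol below that of the 3-cyanophenyl member.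

Now the transition state of each member. The change sits on the ring at N5, yet the bond I ask about is C2-C1, the one that breaks. I want how far it has come, and the charges at its two ends. The bond orders are of Wiberg's kind, in the IAO basis and the charges are IAO charges, at B3LYP-D3(BJ)/def2-SVP. The two members are about the same in the share of its change in bond order that C2-C1 has made, the charge on C2 and the charge on C1, all at the transition state. Where does each member sit on the path? The transition state is central in both members.

Then the end of the step. The products carry the formal charges I read off at the start: `C=[N+](c1cccc(C#N)c1)[C-](C#N)C#N` and `C=[N+](c1cccc(OC)c1)[C-](C#N)C#N`. The reaction energy in electronic energy between the separate, relaxed molecules of the two sides at ωB97M-V/def2-TZVP//B3LYP-D3(BJ)/def2-SVP in the gas phase for the 3-methoxyphenyl member, 6.3 kcal/mol, is lower than that for the 3-cyanophenyl member, 8.4 kcal/mol.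

One last look at the two barriers. The barrier in electronic energy above the reactant at its lowest located minimum at B3LYP-D3(BJ)/def2-SVP in the gas phase for the 3-cyanophenyl member, 25.2 kcal/mol, is higher than that for the 3-methoxyphenyl member, 24.0 kcal/mol.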